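`C/[N+:2]([O-:9])=[CH:7]/C1CC1.N#CC[CH:6]=[CH2:8]`

Let us draw the ring on the board: five atoms, C7, N2, O9, C8 and C6, and every bond that changes lies in it. Three of these atoms come from one partner, `C/[N+:2]([O-:9])=[CH:7]/C1CC1`. There N2 carries a methyl group and the formal positive charge, O9 carries the formal negative charge, and C7 is drawn with a double bond to N2 and bears the cyclopropyl ring. The other two atoms come from `N#CC[CH:6]=[CH2:8]`, where C8 is the terminal methylene carbon and C6 is the inner alkene carbon, the one that holds the methylene group leading to the cyano group.

The product is `C[N:2]1[O:9][CH2:8][C@H:6](CC#N)[C@H:7]1C1CC1`. We read the changes off the drawings. C7-C6 forms, and O9-C8 forms. C7-N2 drops to a single bond, and C6-C8 drops to a single bond as well. The formal charges on N2 and O9 are gone in the product, and C6 and C7 have become stereocentres. The saddle point that the calculation locates is the endo one.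

What do we want to know? How high is the barrier? Where on the path does the transition state lie? How do the two new bonds stand at the reactant end of the path, and how at the product end? Does the path run in one go, or does it pause somewhere?

We need two conventions on the board. For bonding, the bond orders are of Wiberg's kind, in the IAO basis. For energies, barriers are counted from the complex of the two partners; unless something else is named they are given in electronic energy, in the gas phase, at B3LYP-D3(BJ)/def2-SVP.

Now we walk the path from the reactant end, and we look at the two gaps, carbon to carbon and oxygen to carbon. In the calculation, 1% into the stretch of the path in which the bonds change, the electronic energy at B3LYP-D3(BJ)/def2-SVP in the gas phase stands at 5.2 kcal/mol above the complex of the two partners; C7-C6 is 2.74 Å long (bond order 0.05), O9-C8 is 2.51 Å long (0.08).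

Next we ask about the course of the path as a whole. The path runs in one stage.

Then the top. On the question of where it lies, the transition state comes at 51% of the stretch of the path in which the bonds change. With the bond orders as the yardstick, judged by how far the bond changes have come, the transition state is central.

How high is it? The path's own summit corresponds to a barrier in electronic energy above the complex of the two partners at B3LYP-D3(BJ)/def2-SVP in the gas phase that comes to 17.0 kcal/mol. A single-point energy on the same geometries yields a barrier in electronic energy above the complex of the two partners at ωB97M-V/def2-TZVP//B3LYP-D3(BJ)/def2-SVP in the gas phase that comes to 19.9 kcal/mol.

What about the two new bonds on the way through? Each has its own mark on the path. For the carbon-carbon bond, C7-C6 is half changed at 56% of the stretch of the path in which the bonds change. For the oxygen-carbon bond, O9-C8 is half changed at 58% of that stretch.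

Finally we go to the product end and look at the same two distances again, now inside the closed five-membered heterocycle. There, 98% into the stretch of the path in which the bonds change, the electronic energy at B3LYP-D3(BJ)/def2-SVP in the gas phase stands at 10.4 kcal/mol below the complex of the two partners; C7-C6 is 1.65 Å long (bond order 0.91), O9-C8 is 1.55 Å long (0.89).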